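`C1CC([C@@H:2]([CH2:6][CH:4]=[CH2:8])[CH:9]=[CH2:1])C1`

Start with the ring: at the saddle point the reacting atoms form a ring of six, C1, C9, C2, C6, C4 and C8, and its shape is a chair. The step as drawn is `C1CC([C@@H:2]([CH2:6][CH:4]=[CH2:8])[CH:9]=[CH2:1])C1>>C1CC(/[CH:2]=[CH:9]\[CH2:1][CH2:8][CH:4]=[CH2:6])C1`.

Take the left side apart by hand. C2 is the stereocentre, and it carries one hydrogen, the cyclobutyl group, a vinyl group made of C9 and C1, and an allyl group made of C6, C4 and C8. Walk along the chain from C1: C1, C9, C2, C6, C4, C8. That is six carbons in a row with a double bond at each end, and the two saturated carbons C2 and C6 sit in the middle. The two chain ends are the methylene carbons C1 and C8.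

Now look at the right side and ask what has to change to get there. C8-C1 forms. C6-C2 breaks. That is one bond made and one bond lost. The double bonds shift along the chain: C9-C1 drops to a single bond and C2-C9 rises to a double bond, while C8-C4 drops to a single bond and C4-C6 rises to a double bond.

Read the product off from there. C2 keeps the cyclobutyl group and is now an alkene carbon, drawn cis across its double bond to C9, so the stereocentre is gone. C1 and C8 are two neighbouring methylene groups in the new chain, and C6 is the methylene end of a terminal alkene. The four-membered ring stays intact on both sides, and no atom enters or leaves: reactant and product are isomers, carbon and hydrogen only.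

What remains is the height of the pass between these two structures.

No structure was relaxed in a solvent: each number there rests on single points at the gas-phase geometries and is set against the gas phase; energies are electronic, at B3LYP-D3(BJ)/def2-SVP, the barrier counted from the minimum at the reactant end of the path; 0.5 kcal/mol or less counts as about the same. The calculation gives this rearrangement a barrier of 31.0 kcal/mol in the gas phase. Acetonitrile raises the barrier by 0.5 kcal/mol in the conductor-like model and leaves it unchanged to the tenth of a kcal/mol in SMD: both count as about the same as in the gas phase. Toluene raises the barrier by 0.3 kcal/mol in the conductor-like model and lowers it by 0.4 kcal/mol in SMD: both count as about the same as in the gas phase. In the conductor-like model the barrier comes out about the same in acetonitrile and in toluene: 0.2 kcal/mol apart. Charges are IAO charges. The labelled atoms are the six chain carbons as drawn, C1, C9, C2, C6, C4 and C8, and at them C8-C1 forms, C6-C2 breaks, C9-C1 and C8-C4 drop to single bonds, and C2-C9 and C4-C6 rise to double bonds. The labelled atoms bear about as much charge, whatever its sign, at the transition state as at the reactant end of the path. Take 100 steps computed alike whose labelled atoms bear about as much charge, signs aside, at the transition state: acetonitrile in the conductor-like model lowers the barrier in 48 of them, leaves it about the same in 35 and raises it in 17; this step is among the 35 with about the same barrier; in SMD acetonitrile leaves this step's barrier about the same.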